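What sits around the reacting atoms? The hydrogen member is `C/[N:4]=[CH:6]/[O:3][c:8]1ccccn1`. C8 is a carbon of a pyridine ring; it bears O3 and stands next to the ring nitrogen. O3 is joined in turn to C6, and C6 carries one hydrogen and a double bond to N4. N4 bears a methyl group.

What must happen to these atoms? The step as drawn is `C/[N:4]=[CH:6]/[O:3][c:8]1ccccn1>>C[N:4]([CH:6]=[O:3])[c:8]1ccccn1`. C8-N4 forms and C8-O3 breaks, and the pyridine ring passes from O3 to N4. O3-C6 rises to a double bond and C6-N4 drops to a single bond, leaving a formyl group on N4.

Where does the one change sit? The other member is `C/[N:4]=[CH:6]/[O:3][c:8]1ccc(-c2ccc(C#N)cc2)cn1`. Its 4-cyanophenyl group stands on the ring carbon para to C8, where the hydrogen member has a hydrogen. That ring carbon is next to none of the reacting atoms. Everything from O3 to the methyl group is the same in both members.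

What should a group out there do? The forecaster pictured C8 passing through a state like the anionic adduct of a nucleophilic aromatic substitution. It reasoned that charge would gather at the para position. The forecaster argued that an aryl group there could take up that density by delocalization, and that a cyano group at its far end would make it a better acceptor. The forecaster expected the effect to be real but attenuated. It expected the 4-cyanophenyl member to have the lower barrier, and it expected a definite gap of that attenuated kind.

The setting, unless another is named: electronic energy, ωB97M-V/def2-TZVP//B3LYP-D3(BJ)/def2-SVP, the gas phase, with a barrier measured from the reactant at its lowest located minimum. On the order of the two members, the blind forecast that the 4-cyanophenyl member would have the lower barrier holds: the barrier in electronic energy above the reactant at its lowest located minimum at ωB97M-V/def2-TZVP//B3LYP-D3(BJ)/def2-SVP in the gas phase for the hydrogen member, 39.7 kcal/mol, is higher than that for the 4-cyanophenyl member, 38.4 kcal/mol. The barrier in electronic energy above the reactant at its lowest located minimum at ωB97M-V/def2-TZVP//B3LYP-D3(BJ)/def2-SVP in the gas phase of the 4-cyanophenyl member lies 1.3 kcal/mol below that of the hydrogen member. As for the size of the difference, the blind forecast of 2.0 kcal/mol for the gap by which the 4-cyanophenyl member would lie below the other, both barriers taken in electronic energy above the reactant at its lowest located minimum at ωB97M-V/def2-TZVP//B3LYP-D3(BJ)/def2-SVP in the gas phase, came out 0.7 kcal/mol too large, which counts as a hit.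

What do the two transition states look like? Bond orders are Wiberg bond orders in the IAO basis and charges are IAO charges, at B3LYP-D3(BJ)/def2-SVP. The group stands on the ring that holds C8, and that ring is what moves. Start with the bond that forms at that carbon: C8-N4 at the transition state of the hydrogen member, 1.85 Å, is longer than that bond at the transition state of the 4-cyanophenyl member, 1.81 Å. The bond that breaks at the same carbon comes next: C8-O3 at the transition state of the hydrogen member, 1.73 Å, is longer than that bond at the transition state of the 4-cyanophenyl member, 1.68 Å.

How evenly do the two bonds change? C8-O3 and C8-N4 are about equally far along at the transition state of the hydrogen member. Along the path, the transition state is central in both members.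

What of the charges on the reacting atoms? The two members are about the same in the charge on C8, the charge on O3 and the charge on N4, all at the transition state.

Where does the step end? The reaction energy in electronic energy between the reactant and the product, each at its lowest located minimum at ωB97M-V/def2-TZVP//B3LYP-D3(BJ)/def2-SVP in the gas phase for the hydrogen member, -22.1 kcal/mol, and that for the 4-cyanophenyl member, -21.6 kcal/mol, are about the same.

How far does the effect hang on the method? The barrier in electronic energy above the reactant at its lowest located minimum at B3LYP-D3(BJ)/def2-SVP in the gas phase for the hydrogen member, 40.0 kcal/mol, is higher than that for the 4-cyanophenyl member, 38.7 kcal/mol.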